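Start from the structures: `CO[C:5](=[O:8])[CH-:7][N+:9]#[C:3]c1ccc(C(F)(F)F)cc1>>CO[c:5]1[o:8][c:3](-c2ccc(C(F)(F)F)cc2)[n:9][cH:7]1`. C3 carries a benzene ring with a trifluoromethyl group para to the point of attachment, and C3 is triply bonded to N9, which bears the formal plus charge. N9 is joined to C7, a carbon with one hydrogen and the formal minus charge. C7 is joined to C5, the carbonyl carbon of a methyl ester: C5 holds the methoxy group and the double bond to O8.

As drawn, from left to right, this step is a ring closure of a C-acyl nitrile ylide to an oxazole.

The product as drawn holds a five-membered ring. One bond has to form, C3-O8, and no bond breaks as drawn. Written with localised bonds, C5-O8 drops to a single bond, C7-C5 rises to a double bond, and C3-N9 drops to a double bond. That leaves me with open questions. How close are O8 and C3 at the saddle point? How far have the bonds around them moved by then? Does charge shift at the two ends of the new bond? How high is the climb, and where does the step end?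

A note for later: by bond order is meant the Wiberg bond order in the IAO basis, by charge the IAO charge, at B3LYP-D3(BJ)/def2-SVP. The optimised saddle point, with a single imaginary frequency of 192i cm-1, has C3-O8 at 2.26 Å at the transition state, set beside C3-O8 at 1.38 Å at the product end of the path. The same structure shows a C3-O8 bond order of 0.22 at the transition state, and C3-O8 has made 18% of its change in bond order. For the other three bonds, the calculation has a C7-C5 bond order of 1.19, a C3-N9 bond order of 2.10 and a C5-O8 bond order of 1.53. Where between reactant and product does this structure lie? The saddle point is early.

Now the two ends of the new bond. C3 has a charge of 0.07 e on C3 at the reactant end of the path and a charge of 0.22 e on C3 at the transition state. O8 has a charge of -0.49 e on O8 at the reactant end of the path and a charge of -0.50 e on O8 at the transition state. Is there any intermediate on the way? The path runs in one stage.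

Now the energies. The setting, unless another is named: free energy (low modes after Grimme, 1 M), ωB97M-V/def2-TZVP//B3LYP-D3(BJ)/def2-SVP, the gas phase, with a barrier measured from the reactant at its lowest located minimum. The calculation puts the climb at a barrier of 5.9 kcal/mol at ωB97M-V/def2-TZVP//B3LYP-D3(BJ)/def2-SVP in the gas phase, in free energy (low modes after Grimme, 1 M), above the reactant at its lowest located minimum. The step ends with a -27.2 kcal/mol reaction energy at ωB97M-V/def2-TZVP//B3LYP-D3(BJ)/def2-SVP in the gas phase, in free energy (low modes after Grimme, 1 M), between the reactant and the product, each at its lowest located minimum.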